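`CC[C:2](=[O:7])/[CH:5]=[C:6](/C)[O:1][C:3](=O)c1ccccc1Cl`

O7-C3 forms and O1-C3 breaks in this step, which carries the acyl carbon C3 from one oxygen atom of the reactant to the other. The reactant is the enol ester `CC[C:2](=[O:7])/[CH:5]=[C:6](/C)[O:1][C:3](=O)c1ccccc1Cl`. Its chain starts at an ethyl group and runs through the ketone carbon C2, which bears the carbonyl oxygen O7, to the vinylic carbon C5, which bears one hydrogen atom, and on to C6, which carries a methyl group and the ester oxygen O1. O1 is bonded to C3, the carbonyl carbon of the ester group. C3 bears its own carbonyl oxygen and a benzene ring, and this ring has a chlorine atom on the ring carbon next to the one attached to C3. The parent diketone of this ester has an acetyl group and a propanoyl group, and the reactant is the enol ester formed at the acetyl group. Along the chain between the two oxygen atoms, the pattern of double and single bonds turns over. C2-C5 rises to a double bond and C5-C6 drops to a single bond. C6-O1 rises to a double bond and O7-C2 drops to a single bond. The product is `CC/[C:2]([O:7][C:3](=O)c1ccccc1Cl)=[CH:5]/[C:6](C)=[O:1]`, again an enol ester, now formed at the propanoyl group. The ethyl group stays on C2, which has become an enol carbon carrying O7 as its ester oxygen. The methyl group stays on C6, which has become the carbonyl carbon of a methyl ketone, with O1 as its carbonyl oxygen. C5 keeps its hydrogen atom and still stands between C2 and C6. The chlorinated benzoyl group, its ring and chlorine atom unchanged, ends up on the ethyl side of the chain. A card of this reaction's class is counted over 35 reactions that we have computed ourselves, each with a path that joins its two ends; each is, as drawn, a 1,5-shift of an acyl group between the two oxygens of an enol ester of a 1,3-dicarbonyl compound; all of them start from an enol formate, acetate or other ester formed at the acetyl group of a 1,3-diketone, or an enol acetate formed at the formyl group of a 3-oxoaldehyde, and have 14 to 23 non-hydrogen atoms in all; this reaction, of which the same holds, is not among them. Energies are electronic energies at ωB97M-V/def2-TZVP//B3LYP-D3(BJ)/def2-SVP in the gas phase; a barrier counts from the minimum at the reactant end of the path. From 12.4 kcal/mol to 16.6 kcal/mol run the middle eight tenths of the card's barriers; their median, 14.5 kcal/mol, is what the card estimates for this reaction. With each member left out in turn, the median of the others misses its barrier by 1.1 kcal/mol on the mean and comes within two kcal/mol for 77% of them. This reaction's calculated barrier is 12.6 kcal/mol. That lies inside the span of the card's middle eight tenths. The estimate is 1.9 kcal/mol too high; this miss is larger than the card's mean error, 1.1 kcal/mol. At the saddle point, O7-C3 measures 1.67 Å to 1.78 Å in eight of ten of the card's reactions; the estimate, their median, is 1.75 Å, the calculated length 1.67 Å, 0.08 Å apart; O1-C3 measures 1.68 Å to 1.80 Å in eight of ten of the card's reactions; the estimate, their median, is 1.76 Å, the calculated length 1.67 Å, 0.09 Å apart. As judged by how far its bonds have changed, the saddle point is central.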